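Here is the step: `CC(=O)OC[C@:6]1([N+:4](=[O:1])[O-:8])CCCC[CH2:9]1>>CC(=O)OC[C:6]1=[CH:9]CCCC1.[N:4](=[O:1])[OH:8]`. H9-O8 has to form. H9-C9 has to break. C6-N4 has to break. That makes one new bond and two lost ones, and I hold on to those three.

Now I read the left side. The reactant is `CC(=O)OC[C:6]1([N+:4](=[O:1])[O-:8])CCCC[CH2:9]1`. C6 is a carbon of a six-membered carbon ring. It carries N4, the nitrogen of the nitro group, and a methylene that bears the ester group. C9 is the ring neighbour of C6 and holds H9. N4 carries O1 and O8, with a formal plus on N4 and a formal minus on O8.

Now the right side. The products are `CC(=O)OC[C:6]1=[CH:9]CCCC1` and `[O:1]=[N:4][OH:8]`. The former H9 sits on O8 there, and N4 has gone off with both of its oxygens. C9-C6 rises to a double bond inside the ring. The formal charges are gone. The ester side chain is drawn alike on both sides.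

The step drawn here, read from left to right, is a five-centre loss of nitrous acid from a nitroalkane.

I have two questions. How high is the saddle point between these two sides? How large is the reaction energy? Each answer belongs to a level, so I add a third: what does each level give?

I begin with the level of the geometries. The saddle point and the minima on both sides were optimised at B3LYP-D3(BJ)/def2-SVP, and each further level is a single point on those geometries. The setting, unless another is named: electronic energy, B3LYP-D3(BJ)/def2-SVP, the gas phase, with a barrier measured from the reactant at its lowest located minimum. Here the climb comes out as a barrier that comes to 44.7 kcal/mol in electronic energy above the reactant at its lowest located minimum at B3LYP-D3(BJ)/def2-SVP in the gas phase. The step carries a reaction energy of 26.8 kcal/mol in electronic energy between the separate, relaxed molecules of the two sides at B3LYP-D3(BJ)/def2-SVP in the gas phase.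

I take PBE0-D3(BJ)/def2-TZVP next. It returns a barrier that comes to 45.6 kcal/mol in electronic energy above the reactant at its lowest located minimum at PBE0-D3(BJ)/def2-TZVP//B3LYP-D3(BJ)/def2-SVP in the gas phase. For the two sides it returns a reaction energy of 25.1 kcal/mol in electronic energy between the separate, relaxed molecules of the two sides at PBE0-D3(BJ)/def2-TZVP//B3LYP-D3(BJ)/def2-SVP in the gas phase. What does that do to the barrier? Set against B3LYP-D3(BJ)/def2-SVP, PBE0-D3(BJ)/def2-TZVP//B3LYP-D3(BJ)/def2-SVP moves the barrier, counted from the reactant at its lowest located minimum, by 0.9 kcal/mol: the two values count as about the same; both barriers are in electronic energy in the gas phase.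

Now ωB97M-V/def2-TZVP. The saddle point stands at a barrier that comes to 48.2 kcal/mol in electronic energy above the reactant at its lowest located minimum at ωB97M-V/def2-TZVP//B3LYP-D3(BJ)/def2-SVP in the gas phase. The two sides are separated by a reaction energy of 21.6 kcal/mol in electronic energy between the separate, relaxed molecules of the two sides at ωB97M-V/def2-TZVP//B3LYP-D3(BJ)/def2-SVP in the gas phase. I write down the shift: set against B3LYP-D3(BJ)/def2-SVP, ωB97M-V/def2-TZVP//B3LYP-D3(BJ)/def2-SVP raises the barrier, counted from the reactant at its lowest located minimum, by 3.5 kcal/mol; both barriers are in electronic energy in the gas phase.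

Then ωB97X-D/6-311+G(d,p), the remaining level. I note a barrier that comes to 48.0 kcal/mol in electronic energy above the reactant at its lowest located minimum at ωB97X-D/6-311+G(d,p)//B3LYP-D3(BJ)/def2-SVP in the gas phase. Beside it goes a reaction energy of 24.6 kcal/mol in electronic energy between the separate, relaxed molecules of the two sides at ωB97X-D/6-311+G(d,p)//B3LYP-D3(BJ)/def2-SVP in the gas phase. One shift is still open: set against B3LYP-D3(BJ)/def2-SVP, ωB97X-D/6-311+G(d,p)//B3LYP-D3(BJ)/def2-SVP raises the barrier, counted from the reactant at its lowest located minimum, by 3.3 kcal/mol; both barriers are in electronic energy in the gas phase.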